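`[NH:4]=[CH2:1].C=N[CH:7]=O`

Notes to self on the bookkeeping of this step. Bonds to make: C1-H7 forms and N4-C7 forms. Bond to lose: C7-H7 breaks. On top of that, C1-N4 drops to a single bond. The whole thing as drawn is `[NH:4]=[CH2:1].C=N[CH:7]=O>>C=N[C:7](=O)[NH:4][CH3:1]`.

The partners are the small imine `[CH2:1]=[NH:4]` and the formyl compound `C=N[CH:7]=O`. C7 is the carbonyl carbon of the formyl group and H7 is the hydrogen it carries. In the imine, N4 carries one hydrogen and is doubly bonded to the methylene carbon C1. In the product `C=N[C:7](=O)[NH:4][CH3:1]`, N4 sits on C7 and H7 has ended up on C1, which turns the methylene end into a methyl group. Counting round the reacting atoms, C1, N4, C7 and H7 make a ring of four atoms at the transition state.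

Questions to carry along the path. Where in the stretch of bond changes does the transition state lie? How high is it? Does H7 let go of C7 while it is taken up by C1, or are these separate events?

Conventions, said once. For the energies, the level is B3LYP-D3(BJ)/def2-SVP in the gas phase and the energies are given in electronic energy, unless something else is named; a barrier is counted from the complex of the two partners. For the bonding numbers, by bond order is meant the Wiberg bond order in the IAO basis, by charge the IAO charge.

Start at the reactant end and look at three things: how close N4 has come to C7, whether H7 still belongs to C7, and whether C1 has any hold on H7. In the calculation, 1% into the stretch of the path in which the bonds change, the electronic energy at B3LYP-D3(BJ)/def2-SVP in the gas phase stands at 26.0 kcal/mol above the complex of the two partners; C1-H7 is 2.20 Å long (bond order 0.00), N4-C7 is 2.05 Å long (0.19), C7-H7 is 1.11 Å long (0.88).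

Next, the top of the profile. On its position, the transition state lies at 50% of the stretch of the path in which the bonds change. The saddle point itself stands as a 58.0 kcal/mol barrier in electronic energy above the complex of the two partners at B3LYP-D3(BJ)/def2-SVP in the gas phase. A single-point check on the same geometry comes out as a 60.2 kcal/mol barrier in electronic energy above the complex of the two partners at ωB97M-V/def2-TZVP//B3LYP-D3(BJ)/def2-SVP in the gas phase.

Now move to the product side of the top and ask the same three things again, with special attention to which carbon now holds H7 and to what the link from N4 to C7 looks like. The computed path says that 77% into the stretch of the path in which the bonds change, the electronic energy at B3LYP-D3(BJ)/def2-SVP in the gas phase stands at 12.7 kcal/mol above the complex of the two partners; C1-H7 is 1.15 Å long (bond order 0.88), N4-C7 is 1.55 Å long (0.92), C7-H7 is 1.77 Å long (0.05).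

Compare the two points for yourself, entry by entry; that is the part worth memorising, the lengths and the bond orders side by side for each of the three bonds.

That leaves the hydrogen question. H7 is the one hydrogen that belongs to both a breaking bond and a forming bond, so its two bonds are the pair to ask about. On the hand-over of H7, along the path C7-H7 and C1-H7 change together.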